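What could the forecaster see, and what was hidden from it? It saw the two drawn structures, `C/C=C(\N)C(C)(O)C=O` and `C/C(O)=C(\N)C(C)C=O`, the list of bonds that change, and the method that was to be used. It saw no energy, no length and no bond order. Whatever it said about the saddle point had to come from the drawing alone.

What does the drawing show? In the labelled form, `C/[CH:7]=[C:2](\N)[C:1](C)(O)[CH:3]=O`, the formyl carbon C3 hangs on C1, a carbon that also bears a methyl group and a hydroxyl group. C2 carries the amino group and is doubly bonded to C7. In the product the formyl group sits on C7. So C1-C3 breaks and C3-C7 forms, while C2-C7 drops to a single bond and C1-C2 rises to a double bond. No hydrogen changes place. The reacting atoms C1, C2, C7 and C3 close a ring of four at the transition state.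

How did the forecaster get from there to a barrier? The forecaster reasoned that the amino group on C2 would make C7 the attacking end, and that the hydroxyl group on C1 would steady the double bond growing there. It thought a carbonyl carbon should migrate with greater ease than a plain alkyl carbon, since it could hold on to both ends at once. Against this, the forecaster judged that a four-centre shift of carbon between two carbons would be costly, and it expected no help from a base or partner that could take up the hydroxyl proton. From the balance of these it guessed its barrier.

And the position of the saddle point? The forecaster judged that the two sides should be of comparable stability, so it expected a transition state in the middle of the path. It expected both changing bonds to be long there and of like length. It thought C3-C7 should be slightly the longer one, because the attack at C7 would trail the loosening at C1.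

What has to be known next is the geometry. The calculation gives lengths of 1.77 Å for C3-C7 and 1.75 Å for C1-C3 at the transition state. For reference, it gives C1-C3 at 1.53 Å at the reactant end of the path and C3-C7 at 1.51 Å at the product end of the path. The stationary point carries a single imaginary frequency of 629i cm-1. Which bond moves in that mode? In the calculation, of the stretching of the two forming and breaking bonds in the imaginary mode, C3-C7 makes up 54%.

How far has each bond gone? A convention is needed here: charges are IAO charges and bond orders are Wiberg bond orders in the IAO basis, at B3LYP-D3(BJ)/def2-SVP. The calculation then finds a bond order of 0.66 for C3-C7 at the transition state and a bond order of 0.66 for C1-C3. Counted as progress, C3-C7 stands at 67% of its change in bond order, and C1-C3 stands at 30% of its change in bond order. As for the sequence, along the path C3-C7 changes before C1-C3. So the forecaster's guess that the attack at C7 would trail the loosening at C1 did not hold. The calculation also finds that on average the two forming and breaking bonds stand at 48% of their change in bond order at the transition state.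

Is there an intermediate on the way? According to the calculation, the path runs in one stage.

Now the energies, and again a convention comes in: unless something else is named, an energy here is an electronic energy at ωB97M-V/def2-TZVP on geometries from B3LYP-D3(BJ)/def2-SVP in the gas phase, and a barrier is counted from the minimum at the reactant end of the path. Are the two ends level? The calculation gives a reaction energy of 0.3 kcal/mol in electronic energy between the minima at the two ends of the path at ωB97M-V/def2-TZVP//B3LYP-D3(BJ)/def2-SVP in the gas phase. How high is the climb, and does the answer depend on the functional? The calculation finds that on this one geometry the barrier in electronic energy above the minimum at the reactant end of the path in the gas phase comes to 40.2 kcal/mol at B3LYP-D3(BJ)/def2-SVP, 41.4 kcal/mol at M06-2X/def2-TZVP and 41.2 kcal/mol at ωB97M-V/def2-TZVP.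

What remains is to go through the items one at a time. On the height of the barrier: the blind forecast of 34.0 kcal/mol for the barrier in electronic energy above the minimum at the reactant end of the path at ωB97M-V/def2-TZVP//B3LYP-D3(BJ)/def2-SVP in the gas phase came out 7.2 kcal/mol too low. On the place of the saddle point along the path: the blind forecast that the transition state would be central holds: the saddle point is central. On the forming bond: the blind forecast of 2.25 Å for C3-C7 at the transition state came out 0.48 Å too long. On the breaking bond: the forecast of 2.15 Å for C1-C3 came out 0.40 Å too long.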